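`CC(C)(C)/[CH:1]=[CH:5]\[CH2:9][N:6]=[N+:7]=[N-:4]>>CC(C)(C)[C@H:1]([CH:5]=[CH2:9])[N:4]=[N+:7]=[N-:6]`

`Clc1ccccc1/[CH:1]=[CH:5]\[CH2:9][N:6]=[N+:7]=[N-:4]>>Clc1ccccc1[C@@H:1]([N:4]=[N+:7]=[N-:6])[CH:5]=[CH2:9]`

Each of the two reactions drawn here, read from left to right, is a [3,3]-sigmatropic shift of an allylic azide (Winstein rearrangement).

One group is all that separates the two structures: C1 bears a tert-butyl group in the tert-butyl member and a 2-chlorophenyl group in the 2-chlorophenyl member. In the tert-butyl member, a quaternary carbon with three methyl groups is bonded straight to C1. In the 2-chlorophenyl member, a benzene ring is bonded to C1, and the chlorine stands on the ring carbon next to the point of attachment. The rest of the drawing is shared. Each reactant has an allyl unit of three carbons, C1, C5 and C9, with the double bond C1-C5 and a methylene carbon at C9. The azide is attached to C9 through N6, runs on through N7 and ends at the terminal nitrogen N4. In both reactions, N4-C1 forms and N6-C9 breaks. C5-C1 drops to a single bond and C9-C5 rises to a double bond. The changed group thus stands on an atom that gains a bond. Each product is an azide with N4 bonded to C1 and N6 as the terminal nitrogen. C1 carries a hydrogen, the changed group, the azide and a vinyl group made of C5 and C9, with C9 as the methylene end.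

Each structure is optimised at B3LYP-D3(BJ)/def2-SVP, and the harmonic frequencies are computed on it at the same level; both members' barriers are counted from the reactant at its lowest located minimum; the level B3LYP-D3(BJ)/def2-SVP and the gas phase apply to every barrier here; a gap is called only where it is larger than 1.0 kcal/mol; a free energy here means 298.15 K and an ideal gas at 1 atm for every molecule. In electronic energy the barrier is 24.3 kcal/mol for the tert-butyl member and 27.5 kcal/mol for the 2-chlorophenyl member; the gap is 3.2 kcal/mol, and the lower barrier is the tert-butyl member's. For the tert-butyl member the barrier in free energy is 24.2 kcal/mol, for the 2-chlorophenyl member it is 27.5 kcal/mol; between the two lies a gap of 3.3 kcal/mol, the tert-butyl member being the lower. Going from electronic energy to free energy, the barrier of the tert-butyl member moves by -0.1 kcal/mol, that of the 2-chlorophenyl member by 0.0 kcal/mol; the gap, the 2-chlorophenyl member's barrier less the tert-butyl member's, goes from +3.2 kcal/mol to +3.3 kcal/mol: a move of 0.1 kcal/mol. Across 107 counted pairs of 83 reactions in this class, a gap moves by 0.3 kcal/mol in the median where a barrier moves by 0.1 kcal/mol (sizes alone), and by 0.6 kcal/mol or less in eight pairs of ten; the order that is called in electronic energy, in 93 pairs, stands in free energy in 88, is turned round in none and is too close to call in 5; the count takes in this pair too. When a further pair of the class is taken up, the gap in free energy is usually found within 0.6 kcal/mol of the gap in electronic energy; the barriers themselves move no further in this class: 0.1 kcal/mol in the median against 0.3 kcal/mol; the 0.6 kcal/mol comes from the spread of the gaps' moves and says nothing of the error of the harmonic treatment. For this pair the gap's move is 0.1 kcal/mol: within the 0.6 kcal/mol that covers eight cases of ten; the tert-butyl member has the lower barrier in electronic energy and in free energy alike: the order holds.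

How often such an estimate holds was counted on some computed cases of the class; for further cases it may hold less often.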